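Which bonds change in the step `CC(=O)[N-:3][N+:4](C)=[CH2:6].CC(=O)O[CH:1]=[CH2:5]>>CC(=O)O[C@H:1]1[CH2:6][N:4](C)[N:3](C(C)=O)[CH2:5]1`, and how high is its barrier?

C6-C1 forms, N3-C5 forms, C6-N4 drops to a single bond and C1-C5 drops to a single bond. All four changes belong to the same step. The reactant on the left, `[CH2:6]=[N+:4](C)[N-:3]C(C)=O`, offers a chain of three atoms: C6 is a methylene carbon, double-bonded to N4; N4 carries a methyl group and a formal positive charge; N3 carries an acetyl group and a formal negative charge. The reactant on the right, `[CH2:5]=[CH:1]OC(C)=O`, offers its two alkene carbons: C5 is the terminal methylene, and C1 carries one hydrogen and the acetate group, attached through oxygen. The ends of the chain are C6 and N3, and these are the atoms that meet the alkene. The pairing is fixed by the labels: C6 meets C1, the carbon with the acetate oxygen, and N3 meets C5, the terminal methylene. N4 stands in the middle of the chain and takes no new partner.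

The product `CC(=O)O[C@H:1]1[CH2:6][N:4](C)[N:3](C(C)=O)[CH2:5]1` is a saturated five-membered ring with two adjacent nitrogens. Three ring atoms come from the left-hand reactant and two from the right-hand one. Going round, the sequence runs C1, C6, N4, N3, C5 and back to C1. N4 keeps its methyl group, N3 keeps its acetyl group, and C1 keeps its acetate group, now as the substituent on the one stereocentre drawn. The formal charges on N3 and N4 are gone from the drawn product, and both nitrogens are drawn neutral, each with three single bonds. The acetyl carbonyl and the acetate carbonyl stand in the same form on both sides of the arrow. The saddle point of this step has the endo shape.

Each number in a solvent rests on single points at the gas-phase geometries, in electronic energy at B3LYP-D3(BJ)/def2-SVP, and is set against the gas phase; the barrier is counted from the complex of the two partners; up to 0.5 kcal/mol counts as about the same. For this step the calculation finds a barrier of 14.3 kcal/mol in the gas phase. In acetonitrile the conductor-like model lowers the barrier by 0.3 kcal/mol and SMD lowers it by 0.9 kcal/mol: the first counts as about the same as in the gas phase. In toluene the conductor-like model lowers the barrier by 0.2 kcal/mol and SMD lowers it by 0.8 kcal/mol: the first counts as about the same as in the gas phase. Acetonitrile and toluene leave the barrier about where the other does, 0.1 kcal/mol apart, both in the conductor-like model. The charges are IAO charges. The labelled atoms are the two alkene carbons C1 and C5 and the three chain atoms N3, N4 and C6; at them C6-C1 forms, N3-C5 forms, C6-N4 drops to a single bond and C1-C5 drops to a single bond. At the transition state the labelled atoms bear 0.25 e less charge, signs aside, than at the reactant end of the path. Of every 100 steps computed alike whose labelled atoms bear over 0.10 e less charge, signs aside, at the transition state, acetonitrile in the conductor-like model lowers the barrier in 31, leaves it about the same in 35 and raises it in 34: this step is one of the 35 with about the same barrier; in SMD acetonitrile lowers this step's barrier.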